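How high is the barrier when a copper hydride adds across this alkene, and what does the copper hold on the way there? Here is the step, from start to end: `[CuH:4]<-1<-2(<-[P](c3c(cccc3)[P]1(C)C)(C)C)<-[CH2:1]=[CH:3]2CSC(=S)n1c2c(nc1)cccc2>>[Cu:4]<-1(<-[P](C)(c2ccccc2[P]1(C)C)C)[CH2:1][CH2:3]CSC(=S)n1cnc2ccccc12`. Arrows mark ligand atoms that lend electrons to the metal, and arrows from neighbouring carbons stand together for one side-on hold. The step is the shift of a hydride from copper to the inner carbon of a bound alkene.

Now read the drawing, beginning with the metal. In the starting complex Cu4 bears bis(dimethylphosphino)benzene. Each phosphorus atom of that ligand carries methyl groups, and both sit on the metal, which gives a five-membered ring made up of Cu4, the phosphorus atoms and the benzene carbons between them. Cu4 also carries H4 and holds the alkene C1-C3 side-on. C1 is a terminal methylene carbon. C3 carries the side chain, which ends in a dithiocarbamate on a fused aromatic ring system. In the drawn end, Cu4 sits on C1 as an alkyl copper, with the same ligand on the metal and the side chain still on C3.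

Which atoms move, and where does H4 land? By the drawing, C3-H4 forms, and Cu4-H4 and Cu4-C3 break. OrbMol v2 (a neural network potential) yielded the geometries and energies; the potential was trained to reproduce ωB97M-V/def2-TZVPD, and a small network, taught at that level on copper hydride insertions that leave copper on the inner carbon and on like steps at other metals, but on none that leave copper on the end carbon, corrected both geometries and energies.

That leaves some questions open in the drawing. Which way round does the hydride add? The direction of addition was set by the drawing and not chosen by the calculation, and the direction that puts Cu4 on C3 is not part of this account. Does the hydride go for another group of the molecule before the alkene? Whether the hydride would take another group of the molecule first was not examined. Which spin state applies to the complex? All three points were treated with paired spins, as a singlet. What about the rest of the cycle? The earlier and later steps of the cycle were not calculated.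

Now the shape, taking the metal first and then the carbons. In the reactant form Cu4-H4 is 1.58 Å, at the transition state 1.61 Å, and Cu4-C3 goes from 2.15 Å in the reactant form to 2.09 Å at the saddle. At the transition state C3-H4 reads 1.65 Å. In the reactant form C3-C1 is 1.36 Å, at the saddle point 1.42 Å. Bond lengths at the end are not given, as too few were checked.

Last come the energies. Numbers mean gas-phase electronic energy, counted from the starting form. The step climbs to a saddle point 8.5 kcal/mol above the start. A single initial conformer stands behind the barrier. The second minimum sits 18.8 kcal/mol below the first, which leaves an activation barrier of 27.3 kcal/mol for the way back. Zero-point energy is missing from the electronic energies, while a hydrogen moves in this step.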